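Start with the ring in `C/C(CC#N)=[C:7]1\[CH2:6][C:5](=O)[O:2]1`. It has four members: C7, C6, C5 and O2. C5 carries the carbonyl oxygen, and C6 is a plain methylene between C5 and C7. O2 links C5 back to C7. Outside the ring, C7 carries a double bond to a carbon that bears a methyl group and a cyanomethyl group. The cyano group stands well away from the ring, at the end of that side chain.

This ring can come apart in two ways, and what breaks on one path stays on the other. Along `C/C(CC#N)=[C:7]1\[CH2:6][C:5](=O)[O:2]1>>CC(CC#N)=[C:7]=[CH2:6].O=[C:5]=[O:2]`, C6-C5 and O2-C7 break, leaving `[CH2:6]=[C:7]=C(C)CC#N` and `O=[C:5]=[O:2]`. On this path C6-C7 rises to a double bond and C5-O2 rises to a double bond. Along `C/C(CC#N)=[C:7]1\[CH2:6][C:5](=O)[O:2]1>>CC(CC#N)=[C:7]=[O:2].O=[C:5]=[CH2:6]`, C6-C7 and C5-O2 break, leaving `CC(=[C:7]=[O:2])CC#N` and `[CH2:6]=[C:5]=O`. On that path C6-C5 rises to a double bond and O2-C7 rises to a double bond.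

A forecaster saw these drawings and no numbers. The forecaster reasoned that the neighbouring carbonyl would weaken C5-O2. The forecaster mistakenly thought that both products of the ketene path would take their cumulated double bonds straight from pi electrons already in the ring, though the ring has only single bonds and the new pi bonds formally come from the sigma bonds that break. It reasoned that O2-C7 would be a strong vinylic bond and hard to stretch. The forecaster judged that the methyl and cyanomethyl groups would have to twist as C7 took up its new geometry. The forecaster expected that the loss of a ketene would have the lower barrier.

The level is ωB97M-V/def2-TZVP//B3LYP-D3(BJ)/def2-SVP in the gas phase and the energies are given in electronic energy, unless something else is named; a barrier is counted from the reactant at its lowest located minimum. The blind forecast that the loss of a ketene path would have the lower barrier does not hold: the barrier in electronic energy above the reactant at its lowest located minimum at ωB97M-V/def2-TZVP//B3LYP-D3(BJ)/def2-SVP in the gas phase on the loss of a ketene path, 50.4 kcal/mol, and that on the loss of carbon dioxide path, 51.0 kcal/mol, are about the same.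

Now for the two transition states, bond by bond. Bond orders are Wiberg bond orders in the IAO basis and charges are IAO charges, at B3LYP-D3(BJ)/def2-SVP. Take the loss of carbon dioxide to begin with: C6-C5 has covered 42% of the way to its product bond order at the transition state of the loss of carbon dioxide path, and O2-C7 has covered 80% of the way to its product bond order. Turning to the loss of a ketene, C6-C7 has covered 27% of the way to its product bond order at the transition state of the loss of a ketene path, and C5-O2 has covered 87% of the way to its product bond order.

Next, the two barriers side by side. The barrier in electronic energy above the reactant at its lowest located minimum at ωB97M-V/def2-TZVP//B3LYP-D3(BJ)/def2-SVP in the gas phase of the loss of carbon dioxide path and that of the loss of a ketene path lie 0.6 kcal/mol apart, which counts as about the same. On the question of which path to draw, the loss of a ketene path and the loss of carbon dioxide path lie too close to name a winner. The two product sides can be set against each other as well: the reaction energy in electronic energy between the separate, relaxed molecules of the two sides at ωB97M-V/def2-TZVP//B3LYP-D3(BJ)/def2-SVP in the gas phase on the loss of a ketene path, 31.9 kcal/mol, is higher than that on the loss of carbon dioxide path, 1.6 kcal/mol.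

Where does each transition state stand along its own path? The transition state of the loss of carbon dioxide path is late, and the transition state of the loss of a ketene path is central. And within each path, how do the two breaking bonds compare? At the transition state of the loss of carbon dioxide path, O2-C7 is further along than C6-C5, and at the transition state of the loss of a ketene path, C5-O2 is further along than C6-C7.

Next come the charges, atom by atom around the ring. At the methylene and the carbonyl carbon, the charge on C6 at the transition state of the loss of carbon dioxide path, -0.40 e, is more negative than that at the transition state of the loss of a ketene path, -0.34 e, and the charge on C5 at the transition state of the loss of carbon dioxide path, 0.60 e, is more positive than that at the transition state of the loss of a ketene path, 0.56 e. For O2 and C7, the charge on O2 at the transition state of the loss of carbon dioxide path, -0.52 e, is more positive than that at the transition state of the loss of a ketene path, -0.55 e, and the charge on C7 at the transition state of the loss of carbon dioxide path, 0.21 e, is more negative than that at the transition state of the loss of a ketene path, 0.27 e.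

One further pair of barriers belongs here: the barrier in electronic energy above the reactant at its lowest located minimum at B3LYP-D3(BJ)/def2-SVP in the gas phase on the loss of a ketene path, 48.6 kcal/mol, is higher than that on the loss of carbon dioxide path, 47.1 kcal/mol.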